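Start with the groups on the reacting atoms, as drawn: `C[C:8](F)=[C:5]=O.CC(C)[CH:3]=[O:7]>>CC(C)[C@@H:3]1[C@@:8](C)(F)[C:5](=O)[O:7]1`. As drawn, from left to right, this step is a [2+2] cycloaddition of a ketene with a carbonyl compound to a beta-lactone.

The left-hand molecule, `C[C:8](F)=[C:5]=O`, has a chain of three heavy atoms joined by two double bonds: C8, then C5, then an unlabelled oxygen. C8 carries a methyl group and a fluorine, and it has no hydrogen. C5 carries nothing beyond its two double bonds, one to C8 and one to that oxygen. The right-hand molecule, `CC(C)[CH:3]=[O:7]`, is an aldehyde. Its C3 carries one hydrogen and an isopropyl group and is joined by a double bond to O7, which bears nothing else. The carbon next to C3 has two methyl groups and one hydrogen, and it takes no part in the bond changes. Both molecules are neutral, neither has a ring, and the drawing shows no formal charge.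

Four bonds change. Two are new: C8-C3 forms between the fluorine-bearing carbon and the aldehyde carbon, and C5-O7 forms between the central carbon of the left-hand molecule and the aldehyde oxygen. The other two are double bonds as drawn: C8-C5 drops to a single bond, and C3-O7 drops to a single bond. The double bond from C5 to the unlabelled oxygen stays as drawn, and the methyl group, fluorine, hydrogen and isopropyl group stay on their atoms. Nothing leaves.

The product, `CC(C)[C@@H:3]1[C@@:8](C)(F)[C:5](=O)[O:7]1`, has a new four-membered ring of C3, C8, C5 and O7, with C5 as its carbonyl carbon. C8 and C3 each now bear four different groups, and the drawing gives each a defined configuration.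

Both barriers count from the separated molecules, at B3LYP-D3(BJ)/def2-SVP, with geometries and harmonic frequencies of that level, as ideal gases at 298.15 K and 1 atm each; in this class two molecules meet at the saddle point. A Gibbs free energy of activation adds to the electronic barrier the changes in zero-point energy, thermal enthalpy and, times minus the temperature, entropy. This reaction's barrier: 15.3 kcal/mol in electronic energy, 28.6 kcal/mol in free energy; the correction is +13.3 kcal/mol. By itself the entropy term is +13.0 kcal/mol: two molecules that moved freely are one unit at the saddle point, and that motion is now vibration. 380 reactions of the class are counted: their median correction is +14.2 kcal/mol, and four of five run from +13.6 kcal/mol to +15.1 kcal/mol; here it lies under that range. Among these reactions a correction of +14.2 kcal/mol brought the electronic barrier to the one in free energy, within a margin of 0.9 kcal/mol, in at least four cases in five. Here: 15.3 kcal/mol plus 14.2 kcal/mol makes 29.5 kcal/mol, against 28.6 kcal/mol computed: 0.9 kcal/mol apart, inside the margin; the margin is the longer of that range's two sides from the median, so a reaction beyond the end nearer the median can still lie inside it.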